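We draw one molecule on the board, `Fc1ccc(C2=CC=C[C@H]2[SiH3])cc1`, and we let it go two ways. It is a five-membered carbon ring with two double bonds, and one ring carbon carries a silyl group and a hydrogen. With labels it reads `Fc1ccc([C:1]2=[CH:5][CH:7]=[CH:2][C@H:8]2[SiH3:4])cc1`. The silyl silicon is Si4 and it sits on C8. C8 has two ring neighbours: C1, which carries the fluorophenyl group, and C2, which carries a hydrogen. On both paths Si4-C8 breaks, and C8 ends up with one hydrogen and a double bond. What differs is the carbon that takes the silicon.

On path 1 that carbon is C2, and Si4-C2 is the new bond. C8-C1 rises to a double bond and C7-C5 rises to a double bond, while C2-C7 and C5-C1 each drop to a single bond. We write the product under it: `Fc1ccc([C:1]2=[CH:8][C@H:2]([SiH3:4])[CH:7]=[CH:5]2)cc1`. C2 now holds the silyl group and its hydrogen, and C1 stays in a double bond, with C8 as its partner.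

On path 2 that carbon is C1, and Si4-C1 is the new bond. Here C8-C2 and C5-C7 rise to double bonds, while C1-C5 and C7-C2 drop to single bonds. The product goes on the board beside the other: `Fc1ccc([C:1]2([SiH3:4])[CH:5]=[CH:7][CH:2]=[CH:8]2)cc1`. C1 now holds the silyl group and the fluorophenyl group, with four single bonds around it.

Each path makes one bond to silicon and breaks one. Let us write down what is open. How far has the new silicon-carbon bond come at each saddle point? How high does each saddle point stand? Does it matter that the receiving carbon on path 2 holds the fluorophenyl group?

We need one convention for the bond changes. By bond order is meant the Wiberg bond order in the IAO basis, by charge the IAO charge, at B3LYP-D3(BJ)/def2-SVP.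

We walk path 1 up to its saddle point, and there Si4-C2 has covered 52% of the way to its product bond order at the transition state of path 1. We walk path 2 up in the same manner, and there Si4-C1 has covered 53% of the way to its product bond order at the transition state of path 2. Where do the saddle points stand along their paths? The transition state is central in both paths. And the bond that breaks, with the atoms at its two ends? The two paths are about the same in the share of its change in bond order that Si4-C8 has made, the charge on Si4 and the charge on C8, all at the transition state.

Now for the heights, and with them one more convention. Unless something else is named, an energy here is an electronic energy at ωB97M-V/def2-TZVP on geometries from B3LYP-D3(BJ)/def2-SVP in the gas phase, and a barrier is counted from the reactant at its lowest located minimum. What do the two saddle points come to? From path 2 to path 1 the barrier in electronic energy above the reactant at its lowest located minimum at ωB97M-V/def2-TZVP//B3LYP-D3(BJ)/def2-SVP in the gas phase goes down by 1.8 kcal/mol, from 14.5 kcal/mol to 12.7 kcal/mol. Path 1 is favoured over path 2, of the paths computed.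

Let us look at what differs between the two saddle points, and the receiving carbon is the obvious place to look. On path 1 the carbon that takes the silicon carries a charge of -0.25 e on C2 at the transition state of path 1. On path 2 the carbon that takes the silicon, the one bearing the fluorophenyl group, carries a charge of -0.10 e on C1 at the transition state of path 2.

The two products on the board differ as well, and we can ask how each one stands against its starting molecule. The reaction energy in electronic energy between the separate, relaxed molecules of the two sides at ωB97M-V/def2-TZVP//B3LYP-D3(BJ)/def2-SVP in the gas phase on path 1, 0.6 kcal/mol, is lower than that on path 2, 5.5 kcal/mol.

One more pair of barriers goes on the board: the barrier in electronic energy above the reactant at its lowest located minimum at B3LYP-D3(BJ)/def2-SVP in the gas phase on path 2, 17.1 kcal/mol, is higher than that on path 1, 14.7 kcal/mol.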